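What can be read off the drawing before any number is asked for? The reactant is `C/[C:3](C[C:9](=O)[NH2:7])=[CH:5]/O`. C3 carries a methyl group and a methylene group, and it is joined by a double bond to C5. C5 bears a hydroxyl group and one hydrogen. The methylene group links C3 to C9, the carbon of a primary amide, and N7 is the nitrogen on that carbon. The product is `C[C@:3]1([C@H:5](O)[NH2:7])C[C:9]1=O`. There C3, the methylene carbon and C9 make a ring of three carbons, C9 keeps its oxygen, and N7 sits on C5 beside the hydroxyl group.

Which bonds have to change? C9-C3 forms. N7-C5 forms. C9-N7 breaks. The bond C3-C5 drops to a single bond. The four reacting atoms C3, C5, N7 and C9 make up a ring of four atoms at the transition state.

What would one say from the structures alone? The forecaster reasoned that C3 is the nucleophilic end of the enol and that it would attack the amide carbon. It thought that this push would develop the carbon-carbon bond first, and that the nitrogen would swing across to C5 only afterwards. The forecaster therefore pictured a single transition state with two distinguishable stages along the path. The forecaster judged the enol a weak nucleophile and the amide carbon a poor electrophile. It reasoned that cutting the amide's bond to nitrogen unaided should be costly and that the small ring ketone should be costly too. The step should then be strongly uphill, and the forecaster concluded that the transition state would be late. The same grounds led it to expect a very high barrier.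

Each of these claims needs a number. Two conventions have to be fixed beforehand. On the energies: energies are given in electronic energy at B3LYP-D3(BJ)/def2-SVP in the gas phase, unless something else is named, and a barrier is counted from the minimum at the reactant end of the path. On the measure of bonding: the bond orders are of Wiberg's kind, in the IAO basis.

Where do the three bonds stand on the way up the climb? The thing to look at is the distance from the nitrogen to C5 set against the distance across the coming ring: at 26% of the stretch of the path in which the bonds change the electronic energy at B3LYP-D3(BJ)/def2-SVP in the gas phase is 63.4 kcal/mol above the minimum at the reactant end of the path, with C9-C3 at 2.20 Å (bond order 0.09), N7-C5 at 2.04 Å (0.23), C9-N7 at 1.49 Å (0.93).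

How high is the top? The calculation gives a barrier of 74.7 kcal/mol in electronic energy above the minimum at the reactant end of the path at B3LYP-D3(BJ)/def2-SVP in the gas phase. A second level on the same geometry gives a barrier of 75.7 kcal/mol in electronic energy above the minimum at the reactant end of the path at ωB97M-V/def2-TZVP//B3LYP-D3(BJ)/def2-SVP in the gas phase. On the height: the blind forecast of 50.0 kcal/mol for the barrier in electronic energy above the minimum at the reactant end of the path at B3LYP-D3(BJ)/def2-SVP in the gas phase came out 24.7 kcal/mol too low.

Where on the path does that top lie? By the calculation, the transition state comes at 39% of the stretch of the path in which the bonds change. On the position: the blind forecast that the transition state would be late does not hold: judged by how far the bond changes have come, the transition state is central.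

Which of the two new bonds moves ahead of the other? By the calculation, N7-C5 is half changed at 35% of the stretch of the path in which the bonds change, and C9-C3 is half changed at 58% of that stretch. On the sequence: the blind forecast that C9-C3 would change before N7-C5 along the path does not hold: along the path C9-C3 lags behind N7-C5. For the amide bond the calculation adds that along the path C9-N7 lags behind N7-C5.

Is there a resting place between these events? On the shape of the path: the blind forecast that the path would run in two stages holds: the path runs in two stages through a single transition state, with no minimum between them.

What remains to be checked is the product end, where the ring of three carbons and the old bond from C9 to the nitrogen are the things to look at: at 99% of the stretch of the path in which the bonds change the electronic energy at B3LYP-D3(BJ)/def2-SVP in the gas phase is 53.5 kcal/mol above the minimum at the reactant end of the path, with C9-C3 at 1.53 Å (bond order 0.89), N7-C5 at 1.47 Å (0.97), C9-N7 at 2.30 Å (0.09).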